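The forecaster had only the drawing to work from: the two structures, the list of bonds that change, the level and the medium, and not one number from the calculation. Here is the step as drawn: `CC(C)C/[C:9](=[N:5]\C)[N:3]=[N+:7]=[N-:8]>>CC(C)C[c:9]1[n:5](C)[n:8][n:7][n:3]1`. The step drawn here, read from left to right, is an azide-tetrazole ring closure.

On the left, C9 carries the isobutyl group, a double bond to N5 and the azide chain. That chain runs from N3 through N7 to N8, with N8 at the free end. N5 carries the methyl group. The right side is a five-membered ring of one carbon and four nitrogens, with the methyl group on a ring nitrogen and the isobutyl group on the ring carbon. Only one bond forms, N5-N8, and it joins the two ends of the chain.

The forecaster reasoned that the lone pair on N5 would attack N8 while the electrons along the chain moved into the ring. The forecaster pictured this as one concerted event with a single and fairly symmetric transition state. The forecaster thought the main costs would be turning the azide, bending it away from a straight line and bringing N5 up to N8. The forecaster judged the bending to be the largest single cost. The forecaster inferred a barrier from those costs. The forecaster expected the new bond and the stabilised ring to make the reaction clearly downhill, and that should pull the transition state toward the reactant side. The forecaster argued that the ring bond would need to be substantially developed at the transition state for the ring to pay off. The forecaster concluded that N5-N8 would sit between its nonbonded and bonded distances there and that the transition state would be central.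

Now the energies. Energies are given in electronic energy at ωB97M-V/def2-TZVP//B3LYP-D3(BJ)/def2-SVP in the gas phase, unless something else is named, and a barrier is counted from the reactant at its lowest located minimum. For the whole step the calculation returns a -23.0 kcal/mol reaction energy in electronic energy between the separate, relaxed molecules of the two sides at ωB97M-V/def2-TZVP//B3LYP-D3(BJ)/def2-SVP in the gas phase. The climb to the transition state comes out as a barrier of 14.0 kcal/mol in electronic energy above the reactant at its lowest located minimum at ωB97M-V/def2-TZVP//B3LYP-D3(BJ)/def2-SVP in the gas phase. The blind forecast of 20.0 kcal/mol for the barrier in electronic energy above the reactant at its lowest located minimum at ωB97M-V/def2-TZVP//B3LYP-D3(BJ)/def2-SVP in the gas phase was 6.0 kcal/mol too high.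

Next, the distance across the closing ring. The product holds N5-N8 measuring 1.35 Å at the product end of the path, and the optimised transition state has N5-N8 measuring 2.19 Å at the transition state. The forecast of 2.05 Å for N5-N8 was 0.14 Å too short, which counts as a hit.

By bond order is meant the Wiberg bond order in the IAO basis, by charge the IAO charge, at B3LYP-D3(BJ)/def2-SVP. The attacking nitrogen carries a charge of -0.33 e on N5 at the reactant end of the path and a charge of -0.26 e on N5 at the transition state. The free end of the azide carries a charge of -0.13 e on N8 at the reactant end of the path and a charge of -0.08 e on N8 at the transition state.

How far have the bonds moved at the transition state? The ring closure shows N5-N8 with a bond order of 0.32, next to C9-N3 with a bond order of 1.11. The chain also shows N5-C9 with a bond order of 1.75 and N7-N8 with a bond order of 2.21. N5-N8 has made 24% of its change in bond order. The blind forecast that the transition state would be central does not hold: the transition state is early.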